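Which bonds have to be made and broken in `CC[CH:1]=[N+:9]=[N-:2].O=[N+]([O-])c1cccc(C[C:3]#[CH:4])c1>>CC[C@@H:1]1[N:9]=[N:2][C:3](Cc2cccc([N+](=O)[O-])c2)=[CH:4]1`? Two bonds form, C1-C4 and N2-C3, and the drawing shows none that breaks. C1 carries the ethyl group and is the carbon of the diazo unit. C4 is the terminal alkyne carbon, and C3 carries the methylene link to the nitrophenyl ring. C1-N9 drops to a single bond, and the triple bond C4-C3 is drawn as a double bond in the product. As drawn, from left to right, this step is a 1,3-dipolar cycloaddition of a diazo compound to an alkyne.

The saddle point and the minima on both sides were optimised at B3LYP-D3(BJ)/def2-SVP in the gas phase. At that saddle point the reacting atoms C1, C4, C3, N2 and N9 form a ring of five atoms. Every other level here is a single point on those structures. Three things stay open. How high is the barrier at each level? What reaction energy goes with each? And how far does each level stand from the geometry's own?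

The setting, unless another is named: electronic energy, B3LYP-D3(BJ)/def2-SVP, the gas phase, with a barrier measured from the separated molecules. The geometry's own level gives an 8.4 kcal/mol barrier in electronic energy above the separated molecules at B3LYP-D3(BJ)/def2-SVP in the gas phase. What remains once the dispersion term is taken away? That case comes to a 16.5 kcal/mol barrier in electronic energy above the separated molecules at B3LYP/def2-SVP//B3LYP-D3(BJ)/def2-SVP in the gas phase. With the dispersion term back in place, a change of basis set brings an 11.2 kcal/mol barrier in electronic energy above the separated molecules at B3LYP-D3(BJ)/def2-TZVP//B3LYP-D3(BJ)/def2-SVP in the gas phase. On that basis set, another functional gives a 10.0 kcal/mol barrier in electronic energy above the separated molecules at PBE0-D3(BJ)/def2-TZVP//B3LYP-D3(BJ)/def2-SVP in the gas phase. Two single points remain, and they share a further basis set. One of them comes to a 12.0 kcal/mol barrier in electronic energy above the separated molecules at M06-2X/6-311+G(d,p)//B3LYP-D3(BJ)/def2-SVP in the gas phase, and the other to a 12.7 kcal/mol barrier in electronic energy above the separated molecules at ωB97X-D/6-311+G(d,p)//B3LYP-D3(BJ)/def2-SVP in the gas phase.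

Now the product side. The geometry's own level has a reaction energy of -58.7 kcal/mol in electronic energy between the separate, relaxed molecules of the two sides at B3LYP-D3(BJ)/def2-SVP in the gas phase. In the order of the barriers above, the single points come to a reaction energy of -51.3 kcal/mol in electronic energy between the separate, relaxed molecules of the two sides at B3LYP/def2-SVP//B3LYP-D3(BJ)/def2-SVP in the gas phase and a reaction energy of -53.0 kcal/mol in electronic energy between the separate, relaxed molecules of the two sides at B3LYP-D3(BJ)/def2-TZVP//B3LYP-D3(BJ)/def2-SVP in the gas phase. Next stand a reaction energy of -63.1 kcal/mol in electronic energy between the separate, relaxed molecules of the two sides at PBE0-D3(BJ)/def2-TZVP//B3LYP-D3(BJ)/def2-SVP in the gas phase and a reaction energy of -58.2 kcal/mol in electronic energy between the separate, relaxed molecules of the two sides at M06-2X/6-311+G(d,p)//B3LYP-D3(BJ)/def2-SVP in the gas phase. The series closes with a reaction energy of -61.4 kcal/mol in electronic energy between the separate, relaxed molecules of the two sides at ωB97X-D/6-311+G(d,p)//B3LYP-D3(BJ)/def2-SVP in the gas phase.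

What separates each barrier from that of the geometry's own level? The dispersion term has its own entry: at B3LYP-D3(BJ)/def2-SVP, in electronic energy, the D3(BJ) dispersion term lowers the barrier, counted from the separated molecules, by 8.1 kcal/mol. The basis set comes next: in electronic energy in the gas phase, the change from B3LYP-D3(BJ)/def2-SVP to B3LYP-D3(BJ)/def2-TZVP//B3LYP-D3(BJ)/def2-SVP raises the barrier, counted from the separated molecules, by 2.8 kcal/mol. For the other functional on that basis set, in electronic energy in the gas phase, the change from B3LYP-D3(BJ)/def2-SVP to PBE0-D3(BJ)/def2-TZVP//B3LYP-D3(BJ)/def2-SVP raises the barrier, counted from the separated molecules, by 1.6 kcal/mol. Of the two remaining single points, in electronic energy in the gas phase, the change from B3LYP-D3(BJ)/def2-SVP to M06-2X/6-311+G(d,p)//B3LYP-D3(BJ)/def2-SVP raises the barrier, counted from the separated molecules, by 3.6 kcal/mol. One comparison is still open: in electronic energy in the gas phase, the change from B3LYP-D3(BJ)/def2-SVP to ωB97X-D/6-311+G(d,p)//B3LYP-D3(BJ)/def2-SVP raises the barrier, counted from the separated molecules, by 4.3 kcal/mol.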